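On seeing `C(n1ncc(c1)-c1[nH]c2[c:9](=[O:6])[nH:5]c(n(CCC)c2n1)=O)c1ccccc1.[OH2:7]>>c1cc(ccc1)Cn1ncc(-c2nc3n(CCC)c(=O)[n:5][c:9](c3[nH]2)[OH:6])c1.[OH2:7]`, the forecaster thought of the water as a relay between N5 and O6. The forecaster was given the drawings, the bonds that change, the method and the questions, and no number.

The step is a proton shift from a nitrogen to the oxygen of the carbonyl group beside it, with water carrying the proton.

In the drawing, O6-H7 and H5-O7 form, while N5-H5 and H7-O7 break. On the product side O6 carries the former H7, and N5 carries no hydrogen.

How high should the barrier be? The forecaster reasoned that the product form would give up the favourable amide stabilisation of the ring, so the product side should lie well uphill. The barrier should exceed that climb. The forecaster assumed that a single bridging water would bring such a shift down from the cost of a direct transfer. Loss of zero-point energy in the stretches of the moving protons should lower the barrier slightly. The forecaster judged that the free-energy correction would be small. The forecaster concluded with one figure for the barrier.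

What should the transition state look like? The forecaster reasoned that the proton on N5 would be relatively acidic because N5 stands between two carbonyl groups. That should favour early loss of H5. The forecaster pictured H5 largely on O7 and H7 short of full delivery to O6. Since the step should be uphill, the oxygen-to-oxygen transfer should lean toward the product side. The forecaster expected O6-H7 to be a little longer than H5-O7 at the saddle.

What do the energies come to?

Behind the geometries and energies stands a neural network potential, OrbMol v2. The potential imitates ωB97M-V with def2-TZVPD. Every electronic energy includes a correction from a small network taught on similar steps at the potential's target DFT level.

In what follows, energies are gas-phase free energy (1 atm, 298 K, low modes treated after Grimme), measured from the partners' complex. The step carries a 12.0 kcal/mol reaction energy, from one end of the path to the other, where the products lie together as one complex. Next comes an 18.2 kcal/mol barrier. The blind forecast of 20.0 kcal/mol for the barrier came out 1.8 kcal/mol too high. The start is one located arrangement of the partners, in one conformer, which need not be the lowest.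

What becomes of the bonds that break? Here the calculation yields N5-H5 at 1.02 Å at the path's start and H7-O7 measuring 0.97 Å at the path's reactant end. Set beside these are N5-H5 measuring 1.30 Å at the saddle and H7-O7 measuring 1.22 Å in the transition state.

The Wiberg bond orders were taken from GFN2-xTB.

Those two bonds carry a bond order of 0.38 for N5-H5 in the transition state and a bond order of 0.42 for H7-O7. Around C9 stand a bond order of 1.31 for N5-C9 and a bond order of 1.34 for C9-O6.

And the bonds that form? They carry a bond order of 0.42 for O6-H7 and a bond order of 0.49 for H5-O7. The computed structure has O6-H7 measuring 1.21 Å in the transition state. The forecast of 1.22 Å for O6-H7 was 0.01 Å too long. Beside it stands H5-O7 measuring 1.20 Å in the transition structure. The forecast of 1.17 Å for H5-O7 lay 0.03 Å too short. Thermal terms come from the potential without the correction.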